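Let us begin with the ring of atoms in which the bonds change, and for that you need the reaction in front of you: `COC(=O)c1ccc([C@H:2]2[CH:8]=[CH:6][CH2:7][S@@:3](=O)[O:1]2)cc1>>COC(=O)c1ccc(/[CH:2]=[CH:8]/[CH:6]=[CH2:7])cc1.O=[S:3]=[O:1]`. Which atoms make up that ring? Start at O1 and walk round: O1, C2, C8, C6, C7, S3, and back to O1. At the saddle point these reacting atoms form a ring of six atoms, and the transition state is endo. The step drawn here, read from left to right, is a retro-hetero-Diels-Alder loss of sulfur dioxide from a sultine to a diene.

What do you have on the left? One molecule, the sultine `COC(=O)c1ccc([C@H:2]2[CH:8]=[CH:6][CH2:7][S@@:3](=O)[O:1]2)cc1`. S3 is bonded to O1 and to C7, and it carries a second oxygen atom, unlabelled, through a sulfur-oxygen double bond. O1 links S3 to C2. C2 bears one hydrogen and an aryl group. C8 and C6 are joined by the carbon-carbon double bond of the molecule, and each bears one hydrogen. C7 is a methylene group between C6 and S3.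

And what does the step carry at its reacting atoms? The aryl group on C2 is a benzene ring with a methyl ester group in the para position. C8, C6 and C7 carry hydrogens alone. C2 and S3 are stereocentres as drawn.

What stands on the right? Two molecules, the diene `C=C/C=C/c1ccc(C(=O)OC)cc1` and sulfur dioxide `O=S=O`.

Which bonds change on the way? Two bonds break: C7-S3 and C2-O1. S3 leaves with O1 and the unlabelled oxygen, and O1-S3 rises to a double bond. Now look at the four carbons. C7-C6 rises to a double bond, C8-C2 rises to a double bond, and C6-C8 drops to a single bond. The four carbons stay in one chain, with the aryl group on C2 at one end and a methylene end at C7. The double bond at C2 is drawn trans, and C2 is a stereocentre no longer.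

How far have the two breaking bonds come at the saddle point, and where does this step stand among its like?

A bond's progress is the share made of its change in Wiberg bond order from end to end of the path; the energies, electronic, in the gas phase, at B3LYP-D3(BJ)/def2-SVP, count from the minimum at the reactant end of the path. 16.5 kcal/mol up to the saddle point, +4.2 kcal/mol from end to end of the path. The saddle point has C7-S3 at 2.18 Å (bond order 0.48) and C2-O1 at 1.96 Å (bond order 0.40). The 63 steps of its class, computed alike, have a median of 56% for how far the two breaking bonds have come at the saddle point, and eight of ten lie between 52% and 57%; here it is 51% on the mean: this step lies at the lower edge of that span, within a point of its end. Up to a reaction energy of +7.4 kcal/mol, their median, these steps make up the less uphill half, with saddle points at a median of 54%; the other half at 56%: in this class the bonds have come less far at the saddle points of the less uphill steps; this step is of the less uphill half. The 116 classes computed alike, cut in three by their median reaction energies: in the most downhill third (-107.7 kcal/mol to -31.9 kcal/mol) the classes' saddle points lie at a median of 27%, in the middle third at 40%, in the third at the uphill end (-6.0 kcal/mol to +37.8 kcal/mol) at 51%; this step's class, at +7.4 kcal/mol, is of the last third; for related steps textbooks know this direction, the more downhill the earlier the saddle point, as the Hammond postulate. On a next step of this step's class allow for 4 points to either side of the class's median: eight of ten or more of its steps lie within that; less far the less uphill that next step is.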